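`C[N+:3]([CH-:5][C:6](Cl)=[CH2:1])=[CH2:4]`

A: One position changes in this series, the group on C6, and six groups are tried there: chloro, tert-butyl, trimethylsilyl, trifluoromethyl, methyl and fluoro.

B: Show me one member as drawn before we discuss anything else.

A: Here is the chloro member: `C[N+:3]([CH-:5][C:6](Cl)=[CH2:1])=[CH2:4]>>C[N:3]1[CH:5]=[C:6](Cl)[CH2:1][CH2:4]1`.

B: Read the reactant for me. What is joined to what?

A: N3 carries a methyl group, a double bond to the methylene end C4 and a single bond to C5. N3 bears the formal plus charge and C5 the formal minus charge. C5 is bonded to C6, and C6 holds the chloro group and a double bond to the methylene end C1.

B: And which bonds have to change?

A: One new bond forms, C4-C1. As drawn, N3-C4 drops to a single bond, C6-C1 drops to a single bond, and C5-C6 rises to a double bond.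

B: What comes out of that?

A: The product `CN1C=C(Cl)CC1` holds a five-membered ring with one nitrogen in it, and the ring's double bond stands next to that nitrogen. All six members change the same four bonds.

B: Where does the varied group stand relative to those bonds?

A: It is bonded to C6, which lies between C5 and C1. C1 is one of the two atoms of the new bond. C4, the other one, carries no varied group in any member.

B: How do the six sort as drawn?

A: By the atom bonded to C6. The chloro and fluoro members have a halogen there, and the fluoro reactant is `C=C(F)[CH-][N+](=C)C`. The tert-butyl, trifluoromethyl and methyl members have a carbon there. The trimethylsilyl member has silicon there, as in `C=C([CH-][N+](=C)C)[Si](C)(C)C`.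

B: And beyond that atom?

A: The tert-butyl and trimethylsilyl groups each have three methyl groups on it, the trifluoromethyl group has three fluorine atoms, and the methyl group has three hydrogens.

B: So what is open?

A: How high is each barrier, and which other quantities change from member to member along with it? I propose we take one quantity at a time, beginning at the atom that carries the group.

B: Then charges come in. What do the words mean here?

A: Bond orders are Wiberg bond orders in the IAO basis and charges are IAO charges, at B3LYP-D3(BJ)/def2-SVP.

B: Give me C6, member by member.

A: In rising order of the charge on C6 at the reactant end of the path: the trimethylsilyl member, -0.27 e; the trifluoromethyl member, -0.06 e; the tert-butyl member, 0.00 e, and the chloro member, 0.01 e, and the methyl member, 0.01 e, about the same; the fluoro member, 0.28 e.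

B: Before we set barriers beside those values, how is an energy counted here?

A: Unless something else is named, an energy here is an electronic energy at ωB97M-V/def2-TZVP on geometries from B3LYP-D3(BJ)/def2-SVP in the gas phase, and a barrier is counted from the reactant at its lowest located minimum.

B: Does the barrier go with that charge across the six?

A: Across the series the barrier in electronic energy above the reactant at its lowest located minimum at ωB97M-V/def2-TZVP//B3LYP-D3(BJ)/def2-SVP in the gas phase goes up as the charge on C6 at the reactant end of the path goes up. A line through the 6 members gives the barrier in electronic energy above the reactant at its lowest located minimum at ωB97M-V/def2-TZVP//B3LYP-D3(BJ)/def2-SVP in the gas phase a slope of 7.9 kcal/mol per e against the charge on C6 at the reactant end of the path, with r squared 0.96 and a scatter of 0.2 kcal/mol.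

B: How do we test such a line?

A: Take the fluoro member out and draw the line through the other five. A line against the charge on C6 at the reactant end of the path that was fitted without the fluoro member puts the barrier in electronic energy above the reactant at its lowest located minimum at ωB97M-V/def2-TZVP//B3LYP-D3(BJ)/def2-SVP in the gas phase of that member at 12.3 kcal/mol, which came out 0.4 kcal/mol too high.

B: Now the barriers themselves. Where do the two ends lie?

A: The lowest barrier in electronic energy above the reactant at its lowest located minimum at ωB97M-V/def2-TZVP//B3LYP-D3(BJ)/def2-SVP in the gas phase in the series is 7.5 kcal/mol, for the trimethylsilyl member. At the other end, the highest barrier in electronic energy above the reactant at its lowest located minimum at ωB97M-V/def2-TZVP//B3LYP-D3(BJ)/def2-SVP in the gas phase in the series is 11.9 kcal/mol, for the fluoro member.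

B: And the four others?

A: The barrier in electronic energy above the reactant at its lowest located minimum at ωB97M-V/def2-TZVP//B3LYP-D3(BJ)/def2-SVP in the gas phase for the chloro member, 9.8 kcal/mol, and that for the tert-butyl member, 9.6 kcal/mol, are about the same. For the remaining pair, the barrier in electronic energy above the reactant at its lowest located minimum at ωB97M-V/def2-TZVP//B3LYP-D3(BJ)/def2-SVP in the gas phase for the trifluoromethyl member, 9.2 kcal/mol, is lower than that for the methyl member, 10.4 kcal/mol.

B: Where on the path does the saddle point stand?

A: The transition state is early in all six members.

B: Then look at the new bond there. How long is C4-C1 in each member?

A: The optimised structures have C4-C1 measuring 2.45 Å at the transition state of the chloro member, C4-C1 measuring 2.50 Å at the transition state of the tert-butyl member and C4-C1 measuring 2.51 Å at the transition state of the trimethylsilyl member. The other three have C4-C1 measuring 2.49 Å at the transition state of the trifluoromethyl member, C4-C1 measuring 2.47 Å at the transition state of the methyl member and C4-C1 measuring 2.42 Å at the transition state of the fluoro member.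

B: Does that distance go along with the barrier?

A: Among the six members, in every pair that differs in both, the lower barrier in electronic energy above the reactant at its lowest located minimum at ωB97M-V/def2-TZVP//B3LYP-D3(BJ)/def2-SVP in the gas phase goes with the longer C4-C1 distance at the transition state; in four further pairs the barrier differs though that distance does not.

B: Now the methylene end C1, at that same point of the path. What charge does it carry?

A: In rising order of the charge on C1 at the transition state: the fluoro member, -0.40 e; the chloro member, -0.36 e, and the methyl member, -0.36 e, and the tert-butyl member, -0.36 e, about the same; the trifluoromethyl member, -0.33 e, and the trimethylsilyl member, -0.33 e, about the same.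

B: Does that charge go along with the barrier?

A: Among the six members, in every pair that differs in both, the lower barrier in electronic energy above the reactant at its lowest located minimum at ωB97M-V/def2-TZVP//B3LYP-D3(BJ)/def2-SVP in the gas phase goes with the less negative charge on C1 at the transition state; in one further pair the barrier differs though that charge does not.

B: Now the reaction energies.

A: In rising order of the reaction energy in electronic energy between the separate, relaxed molecules of the two sides at ωB97M-V/def2-TZVP//B3LYP-D3(BJ)/def2-SVP in the gas phase: the trimethylsilyl member, -48.9 kcal/mol; the tert-butyl member, -47.6 kcal/mol, and the trifluoromethyl member, -46.9 kcal/mol, about the same; the methyl member, -44.8 kcal/mol; the chloro member, -42.7 kcal/mol; the fluoro member, -37.9 kcal/mol.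

B: Does the reaction energy go along with the barrier here?

A: Among the six members, in every pair that differs in both, the lower barrier in electronic energy above the reactant at its lowest located minimum at ωB97M-V/def2-TZVP//B3LYP-D3(BJ)/def2-SVP in the gas phase goes with the lower reaction energy between the separate, relaxed molecules of the two sides.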